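What has to be made and broken to turn the two molecules of `CC(=O)/[CH:4]=[CH:2]/[CH:9]=[CH2:3].C=C[CH:7]=[O:1]>>C=C[C@@H:7]1[C@H:4](C(C)=O)[CH:2]=[CH:9][CH2:3][O:1]1` into one?

Two bonds have to be made, C4-C7 and C3-O1. The step drawn here, read from left to right, is a hetero-Diels-Alder reaction of a diene with a heterodienophile. Take the diene, the left-hand molecule of the drawing. Its four-carbon chain runs C4, C2, C9, C3, with double bonds at C4-C2 and C9-C3 and a single bond at C2-C9. C3 is a methylene end, and C2 and C9 each carry one hydrogen. C4 carries one hydrogen and an acetyl group, which makes this molecule a ketone as well as a diene.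

The heterodienophile is the right-hand molecule, an aldehyde. Its reacting double bond is C7-O1, between the aldehyde carbon C7 and the oxygen O1. C7 carries one hydrogen and a vinyl group, whose carbon-carbon double bond stays as drawn. The carbonyl of the acetyl group stays as drawn too.

Now the changes. C4 bonds to C7 and C3 bonds to O1, so the two ends of the diene are joined to the two ends of the carbon-oxygen double bond. C4-C2, C9-C3 and C7-O1 each drop to a single bond, and C2-C9 rises to a double bond. No bond breaks outright. At the saddle point the reacting atoms form a ring of six atoms, and the calculation has this arrangement as endo, with the acetyl carbonyl s-cis to the reacting C4-C2 double bond.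

What is new in the product is a six-membered ring with O1 as its one heteroatom and C2-C9 as its one double bond. C4 and C7, now neighbours in that ring, are stereocentres bearing the acetyl and the vinyl group, and C3 is a methylene bonded to O1.

The geometries come from B3LYP-D3(BJ)/def2-SVP; the barriers, electronic energies in the gas phase, count from the separated molecules. At B3LYP-D3(BJ)/def2-SVP this step's barrier is 20.2 kcal/mol, at B3LYP-D3(BJ)/def2-TZVP 24.3 kcal/mol: a move by +4.1 kcal/mol. For that change the class's median is +3.9 kcal/mol over 638 steps computed alike; eight of ten lie between +3.0 kcal/mol and +4.9 kcal/mol; this step lies inside that span. Add the class's median to a barrier at B3LYP-D3(BJ)/def2-SVP: in eight of ten or more of these steps the sum lay within 1.0 kcal/mol of the barrier at B3LYP-D3(BJ)/def2-TZVP; on a next step of the class allow for as much. On this step itself 20.2 kcal/mol with the median added gives 24.1 kcal/mol, 0.2 kcal/mol from the 24.3 kcal/mol at B3LYP-D3(BJ)/def2-TZVP: within that allowance.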